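Look at the drawing with me: `C[S@:5](=[O:1])[C:3](C)(CC1CC1)[CH3:9]>>C[S:5][OH:1].C[C:3](CC1CC1)=[CH2:9]`. S5 carries a methyl group and O1, and it is joined to C3. C3 carries a methyl group, a cyclopropylmethyl group and C9. C9 is a methyl carbon, and one of its hydrogens is H9.

As drawn, from left to right, this step is a sulfoxide syn elimination.

What has to change? Compare the two sides and you can read it off. H9-O1 forms. H9-C9 breaks. C3-S5 breaks. C9-C3 rises to a double bond. S5-O1 drops to a single bond, but S5 and O1 stay joined in the first product, which now has the former H9 on O1.

That leaves you with some open questions. How long are these bonds at the saddle point? How far has each one come? Where does the saddle point lie between the two ends, and how high is it?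

Take the lengths. The starting structure has H9-C9 measuring 1.10 Å at the reactant end of the path and C3-S5 measuring 1.91 Å. The saddle point shows lengths of 1.30 Å for H9-O1 and 1.32 Å for H9-C9 and 2.51 Å for C3-S5 at the transition state.

What is moving there? The calculation finds a single imaginary frequency of 1003i cm-1. Within that motion, H9-O1 makes up 53% of the stretching of the three forming and breaking bonds in the imaginary mode, H9-C9 makes up 46% of the stretching of the three forming and breaking bonds in the imaginary mode, and C3-S5 makes up 1% of the stretching of the three forming and breaking bonds in the imaginary mode.

Now, how far has each bond come? Bear in mind that charges are IAO charges and bond orders are Wiberg bond orders in the IAO basis, at B3LYP-D3(BJ)/def2-SVP. The optimised saddle point has a bond order of 0.39 for H9-O1 at the transition state, a bond order of 0.50 for H9-C9 and a bond order of 0.35 for C3-S5. Put on a scale from one end to the other, H9-O1 has covered 47% of the way to its product bond order, and H9-C9 has covered 49% of the way to its product bond order.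

What about the two bonds at H9? H9-C9 and H9-O1 are about equally far along at the transition state, and along the path H9-C9 and H9-O1 change together. And the third bond? C3-S5 has covered 57% of the way to its product bond order at the transition state.

Where does the charge go on the two atoms that stay joined? The sulfur has 1.00 e on S5 at the reactant end of the path and then 0.58 e on S5 at the transition state. The oxygen has -0.88 e on O1 at the reactant end of the path and then -0.70 e on O1 at the transition state.

So where on the path are you? This is a central transition state, and on average the three forming and breaking bonds stand at 51% of their change in bond order at the transition state. The path has a single stage.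

Only now do you turn to energies. Note that unless something else is named, an energy here is an enthalpy at ωB97M-V/def2-TZVP on geometries from B3LYP-D3(BJ)/def2-SVP in the gas phase and a barrier is counted from the reactant at its lowest located minimum. How high is the climb? The calculation gives a 31.6 kcal/mol barrier in enthalpy above the reactant at its lowest located minimum at ωB97M-V/def2-TZVP//B3LYP-D3(BJ)/def2-SVP in the gas phase. And where does the step end? You arrive at a reaction energy that comes to 17.4 kcal/mol in enthalpy between the separate, relaxed molecules of the two sides at ωB97M-V/def2-TZVP//B3LYP-D3(BJ)/def2-SVP in the gas phase.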